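Start with what sits on and next to the reacting atoms of this reaction: `O=c1o[cH:3][c:5](C(F)(F)F)[cH:8][cH:4]1.C1CC1[C:6]#[CH:2]>>O=C1O[C@@H:3]2[C:5](C(F)(F)F)=[CH:8][C@H:4]1[CH:2]=[C:6]2C1CC1`. As drawn, from left to right, this step is a Diels-Alder reaction of a 2-pyrone with an alkyne. The pyrone is a six-membered ring of five carbons and one oxygen, and its carbonyl carbon is bonded to that ring oxygen. C3 carries a hydrogen and is bonded to the ring oxygen. C4 carries a hydrogen and is bonded to the carbonyl carbon. C5, the neighbour of C3, carries the trifluoromethyl group, and C8, which stands between C5 and C4, carries a hydrogen. In the alkyne, C6 carries the cyclopropyl group and C2 carries a hydrogen. Two bonds form. C4-C2 joins the carbon beside the carbonyl to the hydrogen-bearing end of the alkyne, and C3-C6 joins the carbon beside the ring oxygen to the cyclopropyl-bearing end. In the product, C5-C3 and C4-C8 are single bonds, C8-C5 is a double bond, and C2-C6, a triple bond in the alkyne, is a double bond. C3 is bonded to both C5 and C6 there, and these two neighbours carry the trifluoromethyl and cyclopropyl groups. The product is bicyclic: a six-membered ring of carbons, bridged across by the oxygen and the carbonyl carbon of the pyrone. The level is B3LYP-D3(BJ)/def2-SVP throughout, and the kind of energy is electronic; nothing was optimised in a solvent model: the gas-phase geometries are kept, and the energy in such a model is computed on them as they are; the zero of every barrier is the separated molecules. For this step the calculation gives a barrier of 17.6 kcal/mol in the gas phase and of 18.4 kcal/mol in a conductor-like polarizable continuum model of toluene, a shift of +0.8 kcal/mol with the change of medium. Among the steps counted for the class, 389 in all, the median of the shifts is +0.7 kcal/mol, and +0.3 kcal/mol to +1.2 kcal/mol is the span of eight in ten; this step is one of the counted; it lies within that span. Should a further step of the class come up, to get the barrier in the conductor-like model of toluene, add 0.7 kcal/mol to the one in the gas phase, the margin being 0.5 kcal/mol (so far does the span reach from its median); the margin is on the shift alone, not on how true the continuum model is; more than half of the median shift is margin here (0.5 kcal/mol of 0.7 kcal/mol): the direction carries to a further step, the size much less so. With this step's own numbers the rule reads 17.6 kcal/mol plus 0.7 kcal/mol, or 18.3 kcal/mol; in the conductor-like model of toluene the calculation finds 18.4 kcal/mol, so that 0.1 kcal/mol lies between the two, inside the margin; without the 0.7 kcal/mol of the rule the gap is 0.8 kcal/mol.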